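The opening thought on seeing `c1cc(C2CC2)cc([C:10]2=[CH:2][C:9](=[O:8])[C:4](=[O:5])[O:6]2)c1>>c1cc(C2CC2)cc([C:10]([CH:2]=[C:9]=[O:8])=[O:6])c1.[C-:4]#[O+:5]` concerns one carbon of the five-membered ring. That carbon is C4: it carries O5 and is bonded to both O6 and C9. The step drawn here, read from left to right, is a loss of carbon monoxide from a furan-2,3-dione to an alpha-oxoketene. In the drawing O6-C4 and C4-C9 both break, and C4 leaves with O5 as carbon monoxide. It also shows O6-C10 rising to a double bond, C9-C2 rising to a double bond, C4-O5 rising to a triple bond and C2-C10 dropping to a single bond.

What has to be known next is how stretched the two breaking bonds are at the saddle point, how much of the change is complete there and how high the climb is. The forecaster judged C4-C9 to be the weakest bond of the ring because it joins two carbonyl carbons. The forecaster expected O6-C4 to stretch only modestly because donation from the oxygen lone pairs should strengthen this ester-type bond. It pictured a transition state midway between reactant and products. The forecaster reasoned that the ring would have to reorganise into a linear ketene, and it expected a barrier that moderate heating could pass.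

Is there a true saddle point to examine? The calculation locates one with a single imaginary frequency of 258i cm-1, and the path runs in one stage.

Take the bond to the ring oxygen. The optimised structures have O6-C4 measuring 1.39 Å at the reactant end of the path and O6-C4 measuring 2.07 Å at the transition state. The forecast of 1.80 Å for O6-C4 was 0.27 Å too short.

The carbon-carbon bond comes next. Its path runs from C4-C9 measuring 1.56 Å at the reactant end of the path to C4-C9 measuring 2.09 Å at the transition state. The forecast of 2.05 Å for C4-C9 was 0.04 Å too short, which counts as a hit.

Distances alone leave a question open: how much bonding is left across these contacts? The bond orders are of Wiberg's kind, in the IAO basis and the charges are IAO charges, at B3LYP-D3(BJ)/def2-SVP. The saddle point has an O6-C4 bond order of 0.25 at the transition state and a C4-C9 bond order of 0.35. What of the bonds that stay? The same structure has an O6-C10 bond order of 1.55, a C9-C2 bond order of 1.45 and a C2-C10 bond order of 1.20. The two carbonyl groups show a C4-O5 bond order of 2.39 and an O8-C9 bond order of 1.95.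

Does the charge on the atoms move as well? For the ring oxygen the path runs from a charge of -0.32 e on O6 at the reactant end of the path to a charge of -0.42 e on O6 at the transition state. The departing carbon runs from a charge of 0.47 e on C4 at the reactant end of the path to a charge of 0.27 e on C4 at the transition state. The carbon bearing O8 runs from a charge of 0.29 e on C9 at the reactant end of the path to a charge of 0.43 e on C9 at the transition state.

Which motion carries the molecule across the saddle point? O6-C4 makes up 35% of the stretching of the two breaking bonds in the imaginary mode, and C4-C9 makes up 65% of the stretching of the two breaking bonds in the imaginary mode.

How much of each change is complete at this point? O6-C4 stands at 75% of its change in bond order at the transition state, and C4-C9 stands at 60% of its change in bond order. On average the two breaking bonds stand at 68% of their change in bond order. At the transition state, O6-C4 is further along than C4-C9. The blind forecast that the transition state would be central does not hold: the transition state is late.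

That leaves the energy, and energies need a convention: the level is ωB97M-V/def2-TZVP//B3LYP-D3(BJ)/def2-SVP in the gas phase and the energies are given in electronic energy with zero-point energy, unless something else is named; a barrier is counted from the reactant at its lowest located minimum. Between the two sides, the calculation has a 10.1 kcal/mol reaction energy in electronic energy with zero-point energy between the separate, relaxed molecules of the two sides at ωB97M-V/def2-TZVP//B3LYP-D3(BJ)/def2-SVP in the gas phase. How high is the pass itself? Reaching the saddle point takes a barrier in electronic energy with zero-point energy above the reactant at its lowest located minimum at ωB97M-V/def2-TZVP//B3LYP-D3(BJ)/def2-SVP in the gas phase that comes to 25.6 kcal/mol. The blind forecast of 31.0 kcal/mol for the barrier in electronic energy with zero-point energy above the reactant at its lowest located minimum at ωB97M-V/def2-TZVP//B3LYP-D3(BJ)/def2-SVP in the gas phase was 5.4 kcal/mol too high.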